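Methyl member: `C[c:6]1[n:8][n:2][cH:5][n:4][n:7]1.C[C:9](C)=[CH2:11]>>C[C@:6]12[N:8]=[N:2][C@H:5]([N:4]=[N:7]1)[CH2:11][C:9]2(C)C`
Isopropyl member: `C[c:6]1[n:8][n:2][cH:5][n:4][n:7]1.CC(C)[C:9](C)=[CH2:11]>>CC(C)[C@@:9]1(C)[C@@:6]2(C)[N:8]=[N:2][C@H:5]([N:4]=[N:7]2)[CH2:11]1`
One class holds both reactions shown: taken from left to right as drawn, either one is a Diels-Alder reaction of an azine with an alkene or allene.

Single change between the two: one of the two methyl groups on C9 in the methyl member is an isopropyl group in the isopropyl member. Left-hand side, both members: two separate molecules. One is the six-membered ring C6, N8, N2, C5, N4, N7, with four nitrogens, a methyl group on C6 and a hydrogen on C5; it is the same molecule in both. The other is an alkene, with C9 double-bonded to the methylene end C11. Right-hand side: one molecule, keeping every atom of the left-hand side. New bonds: C6-C9 and C5-C11. C9-C11 drops to a single bond. In the old ring, C6-N7, C6-N8, N4-C5 and N2-C5 each drop to a single bond, and N7-N4 and N8-N2 each rise to a double bond. C6 and C5 are now bridgeheads, linked by three two-atom bridges: N8-N2, N7-N4 and C9-C11. The changed group sits directly on C9 on both sides, so on an atom whose bonds change. In the isopropyl member's product, C9 carries it beside one methyl group, with C6 and C11 as ring neighbours.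

For both members the reaction energy is taken between the separate, relaxed molecules of the two sides, right-hand side less left-hand side; the four numbers rest on the structures optimised at B3LYP-D3(BJ)/def2-SVP; lower means more negative or less positive, and a lower member is named only where the two differ by more than 1.0 kcal/mol; the reaction energies compared are electronic ones, for the gas phase. The methyl member's reaction energy at B3LYP-D3(BJ)/def2-SVP amounts to -19.8 kcal/mol, the isopropyl member's to -17.8 kcal/mol; the two differ by 2.0 kcal/mol, with the methyl member the lower. The methyl member has a reaction energy of -14.3 kcal/mol at B3LYP-D3(BJ)/def2-TZVP, the isopropyl member one of -11.5 kcal/mol, so that the methyl member lies 2.8 kcal/mol lower. Run the isopropyl member's reaction forwards and the methyl member's backwards, on paper: the energy of that exchange is the isopropyl member's reaction energy less the methyl member's. On going from B3LYP-D3(BJ)/def2-SVP to B3LYP-D3(BJ)/def2-TZVP the reaction energy of the methyl member shifts by +5.5 kcal/mol, the one of the isopropyl member by +6.3 kcal/mol; the difference between the two changes by 0.8 kcal/mol, from +2.0 kcal/mol to +2.8 kcal/mol. In this class, where 319 pairs of 277 reactions are counted, the median sizes are 5.9 kcal/mol for the shift of a reaction energy and 0.6 kcal/mol for the change of a difference; in eight pairs out of ten the change stays at 1.2 kcal/mol or less; ranking is possible at B3LYP-D3(BJ)/def2-SVP for 233 pairs: at B3LYP-D3(BJ)/def2-TZVP the ranking comes out the same in 206, opposite in none, too close to call in 27; the pairs counted for the class include this pair. For a pair of the class that was not counted, take the difference at B3LYP-D3(BJ)/def2-TZVP to be its value at B3LYP-D3(BJ)/def2-SVP: within 1.2 kcal/mol of that value eight times out of ten; of the 233 ranked pairs the ranking survives in 206; a difference changes by 0.6 kcal/mol in the median, a reaction energy on its own shifts by 5.9 kcal/mol: at least twice as much; the accuracy of either level is not what these counts test. Carried over unchanged, this pair's difference would be off by 0.8 kcal/mol, within the 1.2 kcal/mol allowed; at B3LYP-D3(BJ)/def2-SVP as at B3LYP-D3(BJ)/def2-TZVP, the lower reaction energy belongs to the methyl member.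

How often such an estimate holds was counted on some computed cases of the class; for further cases it may hold less often.

B3LYP-D3(BJ)/def2-TZVP puts the reaction energies too high: on the same geometries ωB97M-V/def2-TZVP gives -23.6 kcal/mol for the methyl member and -21.3 kcal/mol for the isopropyl member.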